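In the reaction `C=[CH:4]/[C:3](N)=[CH:7]\N>>C=[C:4]1[CH:7](N)[CH:3]1N`, C3-H4 forms, C7-C4 forms, C4-H4 breaks and C3-C7 drops to a single bond. A carbon-carbon bond forms, a carbon-hydrogen bond forms, a carbon-hydrogen bond breaks and a carbon-carbon double bond becomes a single bond: this step and the other members of its class, steps that start from one molecule, taken from a public data set and computed anew, share this pattern of bonds. Of a structure only the changing bonds, and which of them have an atom in common, decide on membership; 9 non-hydrogen atoms is the largest member's size. The reactant is an open chain of four carbon atoms carrying two carbon-carbon double bonds and two amino groups. One double bond joins C3 to C7, and the other joins C4 to an unlabelled terminal methylene carbon. A single bond links C4 to C3, which places C4 and C7 one atom apart, with C3 between them. At C4 the sole hydrogen atom is H4. C3 bears an amino group and carries no hydrogen atom. C7 bears the second amino group and one hydrogen atom. Reactant and product are isomers, each with four carbon atoms, two nitrogen atoms and eight hydrogen atoms. At the saddle point H4, C3, C4 and C7 form a ring of four atoms. The product is a three-membered carbon ring of C3, C4 and C7, closed by the new bond between C7 and C4. In this ring C4 carries a double bond to the exocyclic methylene carbon, C3 bears its amino group and the former H4, and C7 bears its amino group and one hydrogen atom. The two barriers are taken from the minimum at the reactant end of the path; one level serves throughout, B3LYP-D3(BJ)/def2-SVP, for geometries and harmonic frequencies too; free energies are for an ideal gas at 1 atm, 298.15 K; in this class one molecule passes through the saddle point. Zero-point energy, thermal enthalpy and entropy all change on the way up; the first two changes, and minus the temperature times the third, make the electronic barrier a free energy of activation. The electronic barrier of this step, 90.1 kcal/mol, becomes 86.5 kcal/mol in free energy: the correction amounts to -3.6 kcal/mol. 53 steps of the class are counted: their median correction is -3.0 kcal/mol, and four of five run from -4.1 kcal/mol to -1.1 kcal/mol; this step's correction lies inside that range. With only the electronic barrier of a further step in hand: take off 3.0 kcal/mol, keep 1.9 kcal/mol as margin; at least four of five counted steps lay inside. On this step the rule predicts 87.1 kcal/mol, the calculation finds 86.5 kcal/mol, 0.6 kcal/mol away, inside the margin.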